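In `Br[C:7]([CH:9]=[CH2:1])=[CH2:4].c1coc([CH:8]=[O:3])n1>>Br[C:7]1=[CH:9][CH2:1][C@@H:8](c2ncco2)[O:3][CH2:4]1` a bromine atom sits on C7, which is bonded to C4 and C9. The aldehyde `[O:3]=[CH:8]c1ncco1` brings C8 and O3, with the oxazole ring on C8. The second member keeps this aldehyde and carries a methylsulfonyl group on C7 in place of the bromine, as in `[CH2:1]=[CH:9][C:7](=[CH2:4])S(C)(=O)=O`. Two bonds form, C1-C8 and C4-O3, and a six-membered ring closes. C8-O3, C1-C9 and C7-C4 each drop to a single bond, and C9-C7 rises to a double bond. The varied group stands next to C4, the carbon that takes up the new bond to O3, and C9 separates C7 from C1.

The forecaster reasoned that the diene would supply electron density to the aldehyde carbon, and it expected the barrier to grow as the diene became poorer. It thought that the bromo group would leave the diene mildly perturbed and would direct nucleophilic character toward C1, a direction that is probably mistaken, since a bromine on C7 donates toward C4. The forecaster judged that the methylsulfonyl group would drain the diene and, mistakenly, that it would make C1 the poorer terminus, whereas an acceptor on C7 makes C4 the poorer one. It concluded that the bromo member should have the lower barrier by a definite gap.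

The level is ωB97M-V/def2-TZVP//B3LYP-D3(BJ)/def2-SVP in the gas phase, the energies are given in electronic energy and a barrier is counted from the separated molecules, unless something else is named. The blind forecast that the bromo member would have the lower barrier does not hold: the barrier in electronic energy above the separated molecules at ωB97M-V/def2-TZVP//B3LYP-D3(BJ)/def2-SVP in the gas phase for the methylsulfonyl member, 19.1 kcal/mol, is lower than that for the bromo member, 23.6 kcal/mol. Set side by side, the barrier in electronic energy above the separated molecules at ωB97M-V/def2-TZVP//B3LYP-D3(BJ)/def2-SVP in the gas phase of the methylsulfonyl member lies 4.5 kcal/mol below that of the bromo member. For the size of the gap, the blind forecast of 4.0 kcal/mol for the gap by which the bromo member would lie below the other, both barriers taken in electronic energy above the separated molecules at ωB97M-V/def2-TZVP//B3LYP-D3(BJ)/def2-SVP in the gas phase, came out 8.5 kcal/mol too large.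

The transition state of each member is endo, with the reacting atoms in a ring of six atoms. Charges are IAO charges and bond orders are Wiberg bond orders in the IAO basis, at B3LYP-D3(BJ)/def2-SVP. C7 is bonded to C4, the carbon of C4-O3, and the other forming bond is C1-C8. C4-O3 and C1-C8 are about equally far along at the transition state of the methylsulfonyl member, and C1-C8 and C4-O3 are about equally far along at the transition state of the bromo member. The transition state is central in both members. The two members are about the same in the share of its change in bond order that C1-C8 has made, the share of its change in bond order that C4-O3 has made, the charge on C1, the charge on C8 and the charge on O3, all at the transition state. At C4 itself, the charge on C4 at the transition state of the bromo member, -0.13 e, is more negative than that at the transition state of the methylsulfonyl member, -0.10 e.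

The step ends at the ring products `Br[C:7]1=[CH:9][CH2:1][C@@H:8](c2ncco2)[O:3][CH2:4]1` and `CS(=O)(=O)[C:7]1=[CH:9][CH2:1][C@H:8](c2ncco2)[O:3][CH2:4]1`, each with the varied group still on C7. For these two ends of the path, the reaction energy in electronic energy between the separate, relaxed molecules of the two sides at ωB97M-V/def2-TZVP//B3LYP-D3(BJ)/def2-SVP in the gas phase for the bromo member, -29.2 kcal/mol, is higher than that for the methylsulfonyl member, -31.7 kcal/mol. Read beside the first pair of barriers, the barrier in electronic energy above the separated molecules at B3LYP-D3(BJ)/def2-SVP in the gas phase for the methylsulfonyl member, 13.2 kcal/mol, is lower than that for the bromo member, 18.6 kcal/mol.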